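Exam question: which bonds does the step `CO/[CH:8]=[CH:1]\[CH:6]=[CH2:3].O=C/[CH:5]=[CH:9]/Cl>>CO[C@@H:8]1[CH:1]=[CH:6][CH2:3][C@H:9](Cl)[C@H:5]1C=O` make and break, what stands at its reacting atoms, and what margin belongs on a further step of its class?

The step drawn here, read from left to right, is a Diels-Alder reaction.

C3-C9 and C8-C5 have to be made, and these two new bonds join the two molecules. No bond breaks outright; C1-C8, C3-C6 and C9-C5 each drop to a single bond, and C6-C1 rises to a double bond. The left-hand molecule is a butadiene chain, C8, C1, C6, C3, with a methoxy group on C8 and two hydrogens on C3, the methylene end; across C8-C1 the methoxy group and C6 stand cis. The right-hand molecule is a chlorinated propenal: C5 carries a formyl group and C9 carries a chlorine atom, and across C9-C5 these two groups stand trans. The product is a single molecule, a cyclohexene whose six-membered carbon ring runs C8, C1, C6, C3, C9, C5, with C6-C1 as its ring double bond. In it the methoxy group stands on C8, the formyl group on the neighbouring C5 and the chlorine atom on C9, and C3 is a ring methylene between C6 and C9. C8, C5 and C9 are stereocentres as drawn.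

The geometries come from B3LYP-D3(BJ)/def2-SVP and stay the same at both levels; the energies are electronic, in the gas phase; a reaction energy is the difference between the separate, relaxed molecules of the two sides. For this step the calculation gives a reaction energy of -40.6 kcal/mol at M06-2X/def2-TZVP and of -43.2 kcal/mol at ωB97M-V/def2-TZVP; that is a shift of -2.6 kcal/mol. For this class (4,069 counted steps), the median shift is -2.7 kcal/mol, with eight of ten between -4.1 kcal/mol and -1.8 kcal/mol; this step is among those counted and lies inside that span. For a further step of this class, the reaction energy at ωB97M-V/def2-TZVP is estimated as the one at M06-2X/def2-TZVP less 2.7 kcal/mol; the margin is 1.4 kcal/mol, that span's farthest reach from its median; what the margin covers is the shift's spread among the counted steps, not the error of either level. For this step the rule yields -40.6 kcal/mol less 2.7 kcal/mol, that is -43.3 kcal/mol; the value computed at ωB97M-V/def2-TZVP is -43.2 kcal/mol; 0.1 kcal/mol apart, inside the margin.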